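The ring to start from is the one that the five reacting atoms form at the saddle point of `C[N:6]=[N+:4]=[N-:2].COC(=O)[C:9](NC(C)=O)=[CH2:7]>>COC(=O)[C@@:9]1(NC(C)=O)[N:2]=[N:4][N:6](C)[CH2:7]1`: N2, N4 and N6 of the azide, C7 and C9 of the alkene. As drawn, from left to right, this step is a 1,3-dipolar cycloaddition of an azide to an alkene.

What can the drawing alone tell us? N6 carries the methyl group, and N2 is the free end of the azide. C7 is the methylene end of the double bond, and C9 bears the ester group and the acetylamino group. Two bonds form, N6-C7 and N2-C9. C7-C9 drops to a single bond, and N6-N4 drops to a single bond as well. The product as drawn, `COC(=O)[C@]1(NC(C)=O)CN(C)N=N1`, has a five-membered ring.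

The drawing stops there. It gives no height for the saddle point, and a careful reader has to ask what any such height is worth without its level. The saddle point and the minima on both sides were optimised at B3LYP-D3(BJ)/def2-SVP, and every other level here is a single point on those geometries. What has to be known is this: how far apart do the barriers lie from level to level, and in which direction does each level differ from the geometry's own? To fix the ground, unless something else is named, an energy here is an electronic energy at B3LYP-D3(BJ)/def2-SVP in the gas phase, and a barrier is counted from the separated molecules.

The shifts come before the heights. The first level to test keeps the functional and swaps the basis set. What does a new basis set alone do? In electronic energy in the gas phase, the change from B3LYP-D3(BJ)/def2-SVP to B3LYP-D3(BJ)/6-31G(d)//B3LYP-D3(BJ)/def2-SVP moves the barrier, counted from the separated molecules, by 0.4 kcal/mol, which counts as about the same.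

What happens when functional and basis set change at once? In electronic energy in the gas phase, the change from B3LYP-D3(BJ)/def2-SVP to PBE0-D3(BJ)/def2-TZVP//B3LYP-D3(BJ)/def2-SVP raises the barrier, counted from the separated molecules, by 3.6 kcal/mol.

The same question goes to the next level. In electronic energy in the gas phase, the change from B3LYP-D3(BJ)/def2-SVP to ωB97M-V/def2-TZVP//B3LYP-D3(BJ)/def2-SVP raises the barrier, counted from the separated molecules, by 6.0 kcal/mol.

And for the last single point? In electronic energy in the gas phase, the change from B3LYP-D3(BJ)/def2-SVP to ωB97X-D/def2-TZVP//B3LYP-D3(BJ)/def2-SVP raises the barrier, counted from the separated molecules, by 8.7 kcal/mol.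

A shift still leaves open where the barrier itself stands, so the heights are needed, in the same order of levels. The reference value in the calculation is a barrier of 9.0 kcal/mol in electronic energy above the separated molecules at B3LYP-D3(BJ)/def2-SVP in the gas phase. Next stands a barrier of 8.6 kcal/mol in electronic energy above the separated molecules at B3LYP-D3(BJ)/6-31G(d)//B3LYP-D3(BJ)/def2-SVP in the gas phase. Then comes a barrier of 12.6 kcal/mol in electronic energy above the separated molecules at PBE0-D3(BJ)/def2-TZVP//B3LYP-D3(BJ)/def2-SVP in the gas phase. After it the calculation has a barrier of 15.0 kcal/mol in electronic energy above the separated molecules at ωB97M-V/def2-TZVP//B3LYP-D3(BJ)/def2-SVP in the gas phase. The last value is a barrier of 17.7 kcal/mol in electronic energy above the separated molecules at ωB97X-D/def2-TZVP//B3LYP-D3(BJ)/def2-SVP in the gas phase.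

One end of the step remains to be checked: what separates the two reactants from the ring of the product? The reference value here is a reaction energy of -23.9 kcal/mol in electronic energy between the separate, relaxed molecules of the two sides at B3LYP-D3(BJ)/def2-SVP in the gas phase. Next stands a reaction energy of -25.3 kcal/mol in electronic energy between the separate, relaxed molecules of the two sides at B3LYP-D3(BJ)/6-31G(d)//B3LYP-D3(BJ)/def2-SVP in the gas phase. Then comes a reaction energy of -26.4 kcal/mol in electronic energy between the separate, relaxed molecules of the two sides at PBE0-D3(BJ)/def2-TZVP//B3LYP-D3(BJ)/def2-SVP in the gas phase. After it the calculation has a reaction energy of -28.5 kcal/mol in electronic energy between the separate, relaxed molecules of the two sides at ωB97M-V/def2-TZVP//B3LYP-D3(BJ)/def2-SVP in the gas phase. The last value is a reaction energy of -24.3 kcal/mol in electronic energy between the separate, relaxed molecules of the two sides at ωB97X-D/def2-TZVP//B3LYP-D3(BJ)/def2-SVP in the gas phase.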